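The bonds to be made in `CO[C:8]([CH:9]=[CH2:1])=[CH2:5].COC(=O)[C:7](F)=[CH2:4]>>COC(=O)[C@:7]1(F)[CH2:5][C:8](OC)=[CH:9][CH2:1][CH2:4]1` are C1-C4 and C5-C7. What has to give way for them? The double bonds C1-C9, C8-C5 and C4-C7 each drop to a single bond, and C9-C8 rises to a double bond. As drawn, from left to right, this step is a Diels-Alder reaction.

Now read the two molecules off the drawing. In the one, C8 carries the methoxy group, and C1 and C5 are the methylene ends that take the new bonds. In the other, C7 carries the fluorine and the ester group, and C4 is its methylene end. Walk round the ring of the product and you pass C7, C5, C8, C9, C1 and C4: six atoms, as drawn.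

Where does the saddle point come from? You have it, with the minima on both sides, from an optimisation at B3LYP-D3(BJ)/def2-SVP in gas phase. Every other level you meet today is a single point on those same geometries. At the saddle point the reacting atoms form a ring of six atoms; the approach is endo, and the ester carbonyl group is s-cis to the reacting double bond beside it. Two questions are open. How high is the barrier at the level of the optimisation? And what does each other level give for this one saddle point?

For what comes, unless something else is named, an energy here is an electronic energy at B3LYP-D3(BJ)/def2-SVP in the gas phase and a barrier is counted from the separated molecules. The calculation puts the climb at a 12.4 kcal/mol barrier at B3LYP-D3(BJ)/def2-SVP in the gas phase, in electronic energy, above the separated molecules. How does the step end? It ends with a reaction energy of -47.9 kcal/mol at B3LYP-D3(BJ)/def2-SVP in the gas phase, in electronic energy, between the separate, relaxed molecules of the two sides.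

Which level comes next? Keep the basis set and change the functional. The saddle point now carries a 22.5 kcal/mol barrier at B3LYP/def2-SVP//B3LYP-D3(BJ)/def2-SVP in the gas phase, in electronic energy, above the separated molecules. The end of the step stands at a reaction energy of -40.8 kcal/mol at B3LYP/def2-SVP//B3LYP-D3(BJ)/def2-SVP in the gas phase, in electronic energy, between the separate, relaxed molecules of the two sides. And the shift? From B3LYP-D3(BJ)/def2-SVP to B3LYP/def2-SVP//B3LYP-D3(BJ)/def2-SVP the barrier, counted from the separated molecules, rises by 10.1 kcal/mol; both barriers are in electronic energy in the gas phase.

Stay on that basis set for one more functional. Here you find a 17.1 kcal/mol barrier at ωB97X-D/def2-SVP//B3LYP-D3(BJ)/def2-SVP in the gas phase, in electronic energy, above the separated molecules. The step closes with a reaction energy of -55.2 kcal/mol at ωB97X-D/def2-SVP//B3LYP-D3(BJ)/def2-SVP in the gas phase, in electronic energy, between the separate, relaxed molecules of the two sides. Against the level of the optimisation, what is the shift? From B3LYP-D3(BJ)/def2-SVP to ωB97X-D/def2-SVP//B3LYP-D3(BJ)/def2-SVP the barrier, counted from the separated molecules, rises by 4.7 kcal/mol; both barriers are in electronic energy in the gas phase.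

Now go back to the functional of the optimisation and change the basis set. What stands at the saddle point this time? You get a 16.9 kcal/mol barrier at B3LYP-D3(BJ)/def2-TZVP//B3LYP-D3(BJ)/def2-SVP in the gas phase, in electronic energy, above the separated molecules. The step finishes with a reaction energy of -40.7 kcal/mol at B3LYP-D3(BJ)/def2-TZVP//B3LYP-D3(BJ)/def2-SVP in the gas phase, in electronic energy, between the separate, relaxed molecules of the two sides. One shift remains to read. From B3LYP-D3(BJ)/def2-SVP to B3LYP-D3(BJ)/def2-TZVP//B3LYP-D3(BJ)/def2-SVP the barrier, counted from the separated molecules, rises by 4.5 kcal/mol; both barriers are in electronic energy in the gas phase. Outside that comparison, ωB97M-V/def2-TZVP, which benchmarks usually find more accurate, gives this step a barrier of 20.4 kcal/mol and a reaction energy of -49.4 kcal/mol on the same geometries.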